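A: The forecaster saw only the drawn structures and the bonds that change, and it saw no number of the calculation.

B: Which structures?

A: This reaction: `c1cc(N2[C@H]3C[C@@H](C2)[N:1](CC3)CCC[CH2:6][Br:2])cnc1Cl>>[N+:1]12([CH2:6]CCC1)[C@H]1C[C@@H](CC2)N(c2cnc(cc2)Cl)C1.[Br-:2]`.

B: What happens to the bonds?

A: The drawing shows a ring closure in which an amine expels bromide from its own chain. N1 carries a four-carbon chain whose last carbon, C6, bears Br2. N1-C6 forms and C6-Br2 breaks. The reactant is neutral. The product holds a new five-membered ring and a cationic nitrogen, beside a bromide anion.

B: What did the forecaster make of that charge?

A: The forecaster reasoned that charge separation would be the main cost in the gas phase. It expected a transition state of substantial ionic character, helped only by polarizability and by the attraction between departing bromide and developing ammonium centre.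

B: Anything in the reaction's favour?

A: The forecaster judged that the weak carbon-bromine bond and the good leaving group should lower the barrier. It also thought the tertiary amine would be a strong nucleophile, although its rigid cage should cost something.

B: And the tether?

A: The forecaster expected the four-carbon tether to suit the ring closure but to fall short of a linear arrangement at C6. From these points the forecaster inferred one figure for the barrier.

B: What about the geometry?

A: The forecaster pictured a late transition state in the gas phase, with the carbon-bromine bond well stretched and the new nitrogen-carbon bond fairly advanced. It guessed a length for each of the two bonds.

B: Then to the calculation. What stands behind its numbers?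

A: Energies and coordinates were computed with OrbMol v2, which is a neural network potential. Energies are gas-phase electronic energy, counted from the minimum at the start of the path.

B: What is the barrier?

A: The calculation finds a 24.9 kcal/mol barrier. The blind forecast of 22.0 kcal/mol for the barrier turned out 2.9 kcal/mol too low. One starting conformer stands behind the barrier.

B: And the energy balance of the step?

A: Here the computed step has a reaction energy that comes to 1.5 kcal/mol from start to end of the path, where the products stay together as an ion pair.

B: Now the two bonds, one at a time. What do you use for their character?

A: The bond orders are Wiberg's, from GFN2-xTB.

B: Take C6-Br2.

A: The optimised structures have a C6-Br2 separation of 1.95 Å in the path's first minimum and C6-Br2 measuring 2.53 Å at the saddle. The guess of 2.55 Å for C6-Br2 lay 0.02 Å too long. The same saddle point carries a bond order of 0.53 for C6-Br2.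

B: And N1-C6?

A: That saddle point also has a bond order of 0.36 for N1-C6. In the geometries the calculation yields an N1-C6 length of 1.99 Å at the transition state and N1-C6 measuring 1.53 Å at the product end of the path. The blind guess of 2.07 Å for N1-C6 in the transition structure lay 0.08 Å too long. The potential was fitted to ωB97M-V in def2-TZVPD. The reaction energy is uphill only because nothing solvates the ions in the gas phase: in a polar solvent such a ring closure runs downhill, to the ammonium salt.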